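Bonds to make and break, by atom label, start from the drawing: `COC(=O)[c:10]1[n:9][n:4][cH:1][n:2][n:7]1.c1ccc([C:11]#[CH:6])nc1>>COC(=O)[C@:10]12[N:9]=[N:4][C@H:1]([N:2]=[N:7]1)[C:11](c1ccccn1)=[CH:6]2`. The step drawn here, read from left to right, is a Diels-Alder reaction of an azine with an alkyne. C10-C6 and C1-C11 are the two new bonds, and no bond breaks as drawn. On the left stand two molecules. The azine is a six-membered ring of C10, N9, N4, C1, N2 and N7: a tetrazine with four ring nitrogens and with its two carbons, C10 and C1, opposite each other. C10 carries a methyl ester group and C1 carries a hydrogen. The alkyne has a hydrogen on its end carbon C6, and its inner carbon C11 carries a pyridine ring, attached through the ring carbon next to the pyridine nitrogen. C10-C6 joins the ester-bearing ring carbon to the hydrogen end of the alkyne, and C1-C11 joins the hydrogen-bearing ring carbon to the pyridine end. On the right stands one cage molecule, with C10 and C1 as bridgeheads linked by three two-atom bridges: N9 and N4, N7 and N2, C6 and C11. C10 now has four neighbours: the ester carbon, N9, N7 and C6. C1 has its hydrogen, N4, N2 and C11. C10-N7, C10-N9, N2-C1 and N4-C1 each drop to a single bond. N7-N2 and N9-N4 each rise to a double bond. C6-C11, a triple bond in the alkyne, is a double bond in the cage. Electronic energies in the gas phase are used throughout; one set of geometries, optimised at B3LYP-D3(BJ)/def2-SVP, serves both levels; reaction energies are differences between the separate, relaxed molecules of the two sides. This step's reaction energy is -40.8 kcal/mol at B3LYP/def2-SVP and -49.7 kcal/mol at B3LYP-D3(BJ)/def2-SVP: a shift of -8.9 kcal/mol. Over 182 counted steps of this class, shifts run from -11.0 kcal/mol to -6.9 kcal/mol in eight cases of ten, with a median of -8.8 kcal/mol; this step, one of those counted, lies inside that span. For a further step of this class, the class's rule gives that step's reaction energy at B3LYP-D3(BJ)/def2-SVP as the one at B3LYP/def2-SVP less 8.8 kcal/mol, give or take 2.2 kcal/mol, as far as that span reaches from the median; the margin is on the shift between the two levels alone, not on how accurate either level is. For this step the rule yields -40.8 kcal/mol less 8.8 kcal/mol, that is -49.6 kcal/mol; the value computed at B3LYP-D3(BJ)/def2-SVP is -49.7 kcal/mol; the two values lie 0.1 kcal/mol apart, inside the margin; the rule aside, 8.9 kcal/mol separates the value at B3LYP/def2-SVP from the value at B3LYP-D3(BJ)/def2-SVP.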